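Six reacting atoms close into a ring at the transition state of every member of this series, and the drawn reaction of the dimethylcarbamoyl member lets a reader trace them: `CO[c:7]1[cH:3][cH:8]o[cH:9]1.CN(C)C(=O)C[CH:1]=[O:4]>>CO[C:7]1=[CH:3][C@@H:8]2O[C@H:9]1[C@@H:1](CC(=O)N(C)C)[O:4]2`. Start with what can be checked by eye. One partner is `CO[c:7]1[cH:3][cH:8]o[cH:9]1`, a five-membered ring with one ring oxygen and a methoxy group on C7. The other partner carries the aldehyde carbon C1 and its oxygen O4, as in `CN(C)C(=O)C[CH:1]=[O:4]`. Walking round the ring of reacting atoms gives C1, O4, C8, C3, C7 and C9. Two bonds form, C9-C1 and C8-O4. C1-O4, C9-C7 and C3-C8 each drop to a single bond, and C7-C3 rises to a double bond. The same labels serve all four members.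

What differs? C1 bears a methylene, and the methylene bears the group that varies. That group lies outside the ring of six, one carbon removed from C1. The four aldehydes as drawn are `CN(C)C(=O)CC=O`, `O=CCC1OCCO1`, `O=CCF` and `O=CCc1cccc(Cl)c1`. The atom bound to the methylene sorts them into two groups: fluorine in the fluoro member, carbon in the dimethylcarbamoyl, 1,3-dioxolan-2-yl and 3-chlorophenyl members. Among those three, that carbon is a carbonyl carbon, a ring carbon flanked by two oxygens, and a carbon of the chlorine-bearing six-membered ring.

The drawings stop there. Does a group outside the ring touch the height of the climb at all, and by how much? Does anything else change along with it? These have to be settled one at a time.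

What has to be known first is the height of the climb in each member. Throughout, energies are given in electronic energy at ωB97M-V/def2-TZVP//B3LYP-D3(BJ)/def2-SVP in the gas phase and a barrier is counted from the separated molecules, unless something else is named. Set the first two partners side by side: the barrier in electronic energy above the separated molecules at ωB97M-V/def2-TZVP//B3LYP-D3(BJ)/def2-SVP in the gas phase for the dimethylcarbamoyl member, 16.2 kcal/mol, is lower than that for the 1,3-dioxolan-2-yl member, 19.1 kcal/mol. The remaining pair stands like this: the barrier in electronic energy above the separated molecules at ωB97M-V/def2-TZVP//B3LYP-D3(BJ)/def2-SVP in the gas phase for the 3-chlorophenyl member, 17.7 kcal/mol, is higher than that for the fluoro member, 15.2 kcal/mol. How wide is the gap across the series? The four values lie across a range of 3.9 kcal/mol between the lowest and the highest value of the barrier in electronic energy above the separated molecules at ωB97M-V/def2-TZVP//B3LYP-D3(BJ)/def2-SVP in the gas phase in the series. Is that width tied to one method? Beside it stands a range of 4.0 kcal/mol between the lowest and the highest value of the barrier in electronic energy above the separated molecules at B3LYP-D3(BJ)/def2-SVP in the gas phase in the series.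

One quantity at a time now. Does the reaction energy change from member to member alongside the barrier? In rising order of the reaction energy in electronic energy between the separate, relaxed molecules of the two sides at ωB97M-V/def2-TZVP//B3LYP-D3(BJ)/def2-SVP in the gas phase: the fluoro member, -7.9 kcal/mol; the 3-chlorophenyl member, -6.2 kcal/mol, and the 1,3-dioxolan-2-yl member, -6.1 kcal/mol, and the dimethylcarbamoyl member, -5.3 kcal/mol, about the same.

The next quantity is the progress of the two new bonds. By bond order is meant the Wiberg bond order in the IAO basis, at B3LYP-D3(BJ)/def2-SVP. Which of the two has come further, and does the answer differ between members? C9-C1 has covered 66% of the way to its product bond order at the transition state of the fluoro member, and C8-O4 has covered 34% of the way to its product bond order. C9-C1 has covered 69% of the way to its product bond order at the transition state of the 3-chlorophenyl member, and C8-O4 has covered 38% of the way to its product bond order. For the remaining pair, at the transition state of the dimethylcarbamoyl member, C9-C1 is further along than C8-O4, and at the transition state of the 1,3-dioxolan-2-yl member, C9-C1 is further along than C8-O4.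

A sceptic also asks for the distances themselves. The optimised structures have 1.80 Å for C9-C1 and 2.09 Å for C8-O4 at the transition state of the dimethylcarbamoyl member, and 1.81 Å for C9-C1 and 2.06 Å for C8-O4 at the transition state of the 1,3-dioxolan-2-yl member. They also have 1.81 Å for C9-C1 and 2.12 Å for C8-O4 at the transition state of the fluoro member, and 1.80 Å for C9-C1 and 2.06 Å for C8-O4 at the transition state of the 3-chlorophenyl member. Where does the saddle point stand on the path as a whole? The transition state is central in all four members.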